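`COC(=O)CC[C:2](CCC(=O)OC)=[O+:3][O-:1]`

Two identical chains sit on the reacting carbon C2 of `COC(=O)CC[C:2](CCC(=O)OC)=[O+:3][O-:1]`, and each consists of two methylene units ending in a methyl ester group. The other side of the step is `COC(=O)CC[C:2]1(CCC(=O)OC)[O:3][O:1]1`, an isomer of the left-hand molecule with the same atoms in a different bonding arrangement.

The step drawn here, read from left to right, is a closure of a carbonyl oxide to a dioxirane.

C2 bears no hydrogen on either side of the step. In the carbonyl oxide, O3 is the central oxygen and is drawn with a formal positive charge, while O1 is the terminal oxygen and is drawn with a formal negative charge. These two charges cancel, and the molecule as a whole is neutral. The dioxirane is drawn with no formal charge on any atom. Its one ring is three-membered and consists of one carbon and two oxygen atoms. The new bond on the product side is C2-O1, which forms between the carbon and the formerly terminal oxygen. C2-O3 drops to a single bond from the double bond of the carbonyl oxide. No connection between atoms is gone on the product side. C2 has three bonded neighbours on the left and four on the right, and O1 has one on the left and two on the right. The two chains on C2 are identical as drawn, and in the dioxirane C2 is no stereocentre.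

A reaction energy here is the product side's energy less the reactant side's, taken between the reactant and the product, each at its lowest located minimum; throughout this class one molecule becomes another; geometries, harmonic frequencies and energies are all computed at B3LYP-D3(BJ)/def2-SVP in the gas phase; each species counts as an ideal gas at 1 atm, 298.15 K; what is called the entropy term is minus the temperature times the change of entropy: plus where entropy is lost, minus where it is gained. This step's reaction energy: -17.8 kcal/mol in electronic energy, -17.5 kcal/mol in free energy; the correction is +0.3 kcal/mol. +0.1 kcal/mol is the entropy term by itself: with the count of molecules unchanged, translation carries over and rotation nearly so; the rest of the correction, +0.2 kcal/mol, is zero-point energy and thermal enthalpy. Across all classes, over 17,607 computed steps in which one molecule becomes another (none larger than 26 non-hydrogen atoms), the median correction is +0.1 kcal/mol, four in five from -1.6 kcal/mol to +3.1 kcal/mol; so the rule by the count of molecules reads, for a step of no known class: its electronic reaction energy unchanged, with 3.0 kcal/mol as the margin. Narrowed to this class (32 counted steps) the median correction is +1.1 kcal/mol and four in five fall between +0.3 kcal/mol and +1.6 kcal/mol; this step's own correction lies at the lower end of that range. For a further step of the class: add 1.1 kcal/mol to its electronic reaction energy to obtain the one in free energy; margin 0.8 kcal/mol (how far that range reaches from its median: at least four in five of the counted steps stay within that margin); it is the correction's spread that the margin measures: how accurate the reaction energy is at this level is another matter; the class's margin, 0.8 kcal/mol, is more than half of its median correction's 1.1 kcal/mol: the class's rule tells the sign of the correction rather than its size. This step by the count of molecules: -17.8 kcal/mol unchanged, against -17.5 kcal/mol from the calculation, a gap of 0.3 kcal/mol, inside the count's margin of 3.0 kcal/mol. The class's rule, worked likewise: -17.8 kcal/mol plus 1.1 kcal/mol gives -16.7 kcal/mol, and that lies 0.8 kcal/mol from the computed -17.5 kcal/mol, inside the class's margin of 0.8 kcal/mol; of the two the rule by the count of molecules lands nearer.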